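`COc1ccc([CH:8]=[N+:4]=[N-:3])cc1.C[C:1]#[CH:9]>>COc1ccc([C@H:8]2[N:4]=[N:3][CH:9]=[C:1]2C)cc1`

`COc1ccc([CH:8]=[N+:4]=[N-:3])cc1.Br[C:1]#[CH:9]>>COc1ccc([C@@H:8]2[N:4]=[N:3][CH:9]=[C:1]2Br)cc1`

One class holds both reactions shown: taken from left to right as drawn, either one is a 1,3-dipolar cycloaddition of a diazo compound to an alkyne.

In the methyl member and the bromo member alike, the left-hand side holds the same diazo compound: C8 carries a hydrogen and a para-methoxyphenyl ring and is double-bonded to N4, and N4 is double-bonded to N3, with a formal plus charge on N4 and a formal minus charge on N3. Beside it stands a terminal alkyne, with C1 triple-bonded to C9 and a hydrogen on C9. The right-hand side of each reaction is one molecule, a five-membered ring of C8, N4, N3, C9 and C1. Two new bonds close that ring: C8-C1 forms and N3-C9 forms. No link between two atoms is lost outright. C8-N4 drops to a single bond, C1-C9 drops to a double bond, and the formal charges on N4 and N3 are gone. The one group that is changed is a methyl group in the methyl member and a bromine atom in the bromo member. On the left-hand side it sits on the alkyne carbon C1, and on the right-hand side on the ring carbon C1, so on both sides it stands directly on an atom whose bonds change.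

For both members the reaction energy is taken between the separate, relaxed molecules of the two sides, right-hand side less left-hand side; the four numbers rest on the structures optimised at B3LYP-D3(BJ)/def2-SVP, on which the harmonic frequencies are computed at the same level; neither the level nor the medium changes: each number is a reaction energy at B3LYP-D3(BJ)/def2-SVP in the gas phase; a difference of 1.0 kcal/mol or less is too close to call; above that, the lower reaction energy is the more negative or less positive one; a molecule's zero-point-corrected energy takes in, beside the electronic energy, the energy that its harmonic vibrations keep at absolute zero.

For the reaction energy in electronic energy the calculation returns -49.4 kcal/mol for the methyl member and -54.9 kcal/mol for the bromo member: the bromo member is lower in reaction energy by 5.5 kcal/mol.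

Taken in the zero-point-corrected energy, the reaction energy is -44.6 kcal/mol in the methyl member's case and -50.6 kcal/mol in the bromo member's, so that the bromo member lies 6.0 kcal/mol lower.

The difference, the bromo member's reaction energy less the methyl member's, is itself a reaction energy: that of a formal exchange, the bromo member's reaction run forwards and the methyl member's run backwards.

On going from electronic energy to the zero-point-corrected energy the reaction energy of the methyl member shifts by +4.8 kcal/mol, the one of the bromo member by +4.3 kcal/mol; that takes the difference from -5.5 kcal/mol to -6.0 kcal/mol: a change of 0.5 kcal/mol.

For 329 pairs from 315 reactions of the class, this change of the kind of energy shifts a reaction energy by 4.7 kcal/mol and the difference within a pair by 0.2 kcal/mol, median sizes; in eight pairs out of ten the difference changes by at most 0.5 kcal/mol; for the 261 pairs that can be ranked in electronic energy, the ranking in the zero-point-corrected energy is the same in 257, reversed in none and too close to call in 4; this pair is part of that count.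

For one more pair from the class, the difference in the zero-point-corrected energy can be put equal to the one in electronic energy, a rule that is off by 0.5 kcal/mol or less eight times out of ten; in 257 of the 261 ranked pairs the lower member stays the same; one reaction energy alone shifts by 4.7 kcal/mol in the median, at least double the 0.2 kcal/mol of a difference; the 0.5 kcal/mol reflects how the differences scatter, not how accurate the harmonic treatment is.

Held against that rule, this pair's difference changes by 0.5 kcal/mol, within the rule's 0.5 kcal/mol; the ranking is the same both times: the bromo member lies lower in electronic energy and in the zero-point-corrected energy.

How often such an estimate holds was counted on some computed cases of the class; for further cases it may hold less often.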